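On `CC(=O)[CH:6]=[N+:8]=[N-:2]` the carbon of the diazo group, C6, bears an acetyl group and one hydrogen, and it is bonded to the middle nitrogen N8, which is bonded in turn to the end nitrogen N2. On `[CH2:3]=[C:1](C)SC` the alkene carbon C1 bears a methylthio group and a methyl group, while its partner C3 is a plain methylene end. So one alkene carbon carries two substituents and the other carries only hydrogens, and the diazo carbon has the ketone carbonyl right beside it. The whole change as drawn is `CC(=O)[CH:6]=[N+:8]=[N-:2].CS[C:1](C)=[CH2:3]>>CS[C@@:1]1(C)[C@H:6](C(C)=O)[N:8]=[N:2][CH2:3]1`.

Follow the atoms through that arrow. C6 ends up bonded to C1, and N2 ends up bonded to C3, so the two ends of the three-atom diazo unit are joined to the two ends of the alkene. The carbon with the acetyl group pairs with the carbon with the methylthio group, and the end nitrogen pairs with the methylene end. C6-C1 forms and N2-C3 forms. C6-N8 drops to a single bond, and C1-C3 drops to a single bond. The plus and minus formal charges drawn on N8 and N2 appear nowhere in the product, where those two nitrogens are joined by a double bond.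

The product is a five-membered ring of C1, C6, N8, N2 and C3, with the two nitrogens side by side. C1 now holds the methylthio group, the methyl group, C6 and C3, and C6 holds the acetyl group, its hydrogen, C1 and N8.

In the calculation the saddle point has the acetyl carbonyl group s-cis to the C6-N8 bond, with the reacting atoms in a ring of five atoms. How high is the barrier to reach it?

No structure was relaxed in a solvent: each number there rests on single points at the gas-phase geometries and is set against the gas phase; energies are electronic, at B3LYP-D3(BJ)/def2-SVP, the barrier counted from the complex of the two partners; 0.5 kcal/mol or less counts as about the same. The calculation gives this step a barrier of 27.9 kcal/mol in the gas phase. The acetyl group stays on C6 and the methylthio group stays on C1 from one end of the path to the other. In acetonitrile the conductor-like model lowers the barrier by 0.6 kcal/mol and SMD lowers it by 0.8 kcal/mol. The methyl group on C1 and the hydrogen on C6 are carried through the step as well. In toluene the conductor-like model lowers the barrier by 0.3 kcal/mol and SMD lowers it by 0.6 kcal/mol: the first counts as about the same as in the gas phase. In the conductor-like model the barrier comes out about the same in acetonitrile and in toluene: 0.3 kcal/mol apart. The charges are IAO charges. The labelled atoms are the diazo carbon C6, the nitrogens N8 and N2, and the alkene carbons C1 and C3; at them C6-C1 forms, N2-C3 forms, C6-N8 drops to a single bond and C1-C3 drops to a single bond, while N8-N2 is drawn double on both sides. At the transition state the labelled atoms bear 0.30 e less charge, signs aside, than at the reactant end of the path. In every 100 steps computed alike whose labelled atoms bear over 0.10 e less charge, signs aside, at the transition state, acetonitrile in the conductor-like model lowers the barrier in 31, raises it in 33 and leaves it about the same in 36: this step belongs to the 31 with the lower barrier; in SMD acetonitrile lowers this step's barrier.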